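What barrier does the step below have in two kinds of calculation, and where does it stand among the steps of its class? At the reacting atoms of `CC(=O)OC[N+:6]([BH3-:5])=[C:1](C)C>>CC(=O)OC[N:6]([BH2:5])[CH:1](C)C`, carbon C1 bears two methyl groups and a double bond to N6. N6, cationic as drawn, also bears B5 and an acetoxymethyl group. B5, anionic as drawn, bears three hydrogens, one of them H5. As drawn, from left to right, this step is a hydride shift from boron to carbon in the Lewis adduct of a borane and an imine. The step starts from the Lewis adduct of the borane and the imine, and the B-N bond stays; the saddle point and the path are computed here for that adduct alone, in the gas phase. The B5-H5 bond breaks and the H5-C1 bond forms in the same step. The C1-N6 bond drops to a single bond. In the product `[BH2:5][N:6](COC(C)=O)[CH:1](C)C`, C1 is a saturated carbon bearing the former H5, N6 and its two methyl groups. N6 is a neutral amine nitrogen with three single bonds, to C1, B5 and the methylene carbon of the acetoxymethyl group, and B5 is a neutral boron bearing two hydrogens and N6. Geometries from B3LYP-D3(BJ)/def2-SVP; on them electronic energies in the gas phase, barriers from the reactant at its lowest located minimum. This step's barrier is 25.3 kcal/mol at B3LYP-D3(BJ)/def2-SVP and 24.6 kcal/mol at B3LYP-D3(BJ)/def2-TZVP: it moves by -0.7 kcal/mol. For that change the class's median is +0.3 kcal/mol over 108 steps computed alike; eight of ten lie between -0.4 kcal/mol and +0.7 kcal/mol; this step lies under the lower end of that span. A small median move, +0.3 kcal/mol: the allowance is what to mind; the class's median added to the barrier at B3LYP-D3(BJ)/def2-SVP estimates the barrier at B3LYP-D3(BJ)/def2-TZVP for a next step computed alike, 0.7 kcal/mol being the allowance: among the steps counted the allowance covered eight of ten or more. With no median added, this step's two barriers, 25.3 kcal/mol and 24.6 kcal/mol, are 0.7 kcal/mol apart; counting the median in, the sum is 25.6 kcal/mol, the distance 1.0 kcal/mol: outside the allowance; on this step the median added makes the miss larger, not smaller. This step is itself among the 108 steps counted.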